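The reactant as drawn has a methyl group on each carbon of a carbon-carbon double bond and, on one of these carbons, an ether oxygen that leads through a methylene group to an aldehyde carbon: `C/[CH:3]=[C:5](/C)O[CH2:4][CH:2]=O>>C[C@@H:3]([CH:2]=O)[C@:5]1(C)O[CH2:4]1`. The class of this step gathers steps that start from one molecule, drawn from a public data set and recomputed at one level, in each of which, as here, two carbon-carbon bonds form, a carbon-carbon bond breaks and a carbon-carbon double bond becomes a single bond. The class takes in which changing bonds share an atom and leaves out all else in a structure; in size the members go up to 10 non-hydrogen atoms. The reactant is an open-chain enol ether with an aldehyde group at the end of its chain. C5, the oxygen-bearing end of the double bond, carries a methyl group; C3, the other end, carries a methyl group and a hydrogen. The ether oxygen links C5 to the methylene carbon C4, and C4 is bonded to C2, the aldehyde carbon. In this step C4-C2 breaks, C4-C5 forms, C2-C3 forms, and C5-C3 drops to a single bond. At the saddle point the reacting atoms form a ring of four atoms. New in the product, an epoxide, is a ring of three atoms made up of C4, C5 and the oxygen. C5 now bears its methyl group, the ring oxygen, C4 and C3; C3 bears its methyl group, a hydrogen and the aldehyde group, whose carbon is C2. Both C3 and C5 are drawn with a defined configuration. B3LYP-D3(BJ)/def2-SVP, gas phase, for energies, geometries and harmonic frequencies alike; in this class one molecule passes through the saddle point, and both barriers count from the minimum at the reactant end of the path. A barrier with zero-point energy is the electronic barrier plus the change in the energy that vibrations retain at absolute zero. This step's barrier goes from 65.2 kcal/mol in electronic energy to 63.7 kcal/mol with zero-point energy: by -1.5 kcal/mol. 257 steps counted for the class: a median correction of -2.0 kcal/mol, four in five between -3.1 kcal/mol and -1.3 kcal/mol; this step's correction lies inside that range. The rule to carry over: electronic barrier less 2.0 kcal/mol gives the barrier with zero-point energy, within 1.1 kcal/mol for at least four in five counted steps. Checked on this step itself: 63.2 kcal/mol from the rule, 63.7 kcal/mol from the calculation, a distance of 0.5 kcal/mol, inside the margin.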